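The bonds to be made and broken in this step all lie between the labelled atoms of `C[C:5]#[N+:6][S-:3].C[C:7](C)=[CH:9]C1CC1>>C[C:5]1=[N:6][S:3][C:7](C)(C)[C@@H:9]1C1CC1`. As drawn, from left to right, this step is a 1,3-dipolar cycloaddition of a nitrile sulfide to an alkene.

Two bonds have to be made: C5-C9 and S3-C7. As drawn, neither molecule loses a bond outright. Two existing bonds change their order instead. C5-N6 is a triple bond on the left and a double bond on the right, and C9-C7 drops to a single bond.

In the nitrile sulfide, a methyl group sits on C5, C5 is triple-bonded to N6, and N6 is bonded to the terminal sulfur S3. The drawing puts a positive formal charge on N6 and a negative one on S3. The two atoms that take up new bonds are therefore the ends of this unit, C5 and S3, with N6 between them.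

The alkene has its double bond between C7 and C9. C7 carries two methyl groups and no hydrogen. C9 carries one hydrogen and a cyclopropyl group, whose three-membered ring is drawn intact on both sides. The pairing as drawn joins C5 to the cyclopropyl-bearing carbon C9 and S3 to the dimethyl carbon C7.

New in the product is a five-membered ring of C5, N6, S3, C7 and C9, with no formal charges left. C7 now bears sulfur beside its two methyl groups, and C9 is a stereocentre, drawn as one configuration.

Both barriers are electronic energies in the gas phase, counted from the separated molecules, on geometries from B3LYP-D3(BJ)/def2-SVP. Between B3LYP-D3(BJ)/def2-SVP and B3LYP-D3(BJ)/def2-TZVP this step's barrier moves by +3.0 kcal/mol: from 7.4 kcal/mol to 10.4 kcal/mol. The 453 steps of its class computed alike show +3.0 kcal/mol in the median for that change, eight of ten between +2.2 kcal/mol and +4.1 kcal/mol: this step lies inside that span. For a next step of this class computed alike: add the class's median to the barrier at B3LYP-D3(BJ)/def2-SVP and allow for 1.1 kcal/mol: so near the sum came to the barrier at B3LYP-D3(BJ)/def2-TZVP in eight of ten or more of these steps. Held against this step: the sum, 10.4 kcal/mol, lies 0.0 kcal/mol from the barrier at B3LYP-D3(BJ)/def2-TZVP, 10.4 kcal/mol: inside the allowance.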